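`CCC(CC)[S@@H+:3][Si-:7](C)C`

Si7-H3 has to be made and S3-H3 has to be broken in `CCC(CC)[S@@H+:3][Si-:7](C)C>>CCC(CC)[S:3][SiH:7](C)C`. The step drawn here, read from left to right, is a shift of a hydrogen from sulfur to silicon in the Lewis adduct of a silylene with a single thiol molecule, the second half of the insertion into the S-H bond, computed in the gas phase.

What does the reactant `CCC(CC)[SH+:3][Si-:7](C)C` hold at its reacting atoms? S3 bears a formal positive charge and three bonds: one to H3, one to Si7 and one to a carbon that carries two ethyl groups and a hydrogen. Si7 bears a formal negative charge and also three bonds: one to S3 and one to each of two methyl groups. H3 and Si7 are both bonded to S3, so S3 is the atom between them.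

What is different in the product `CCC(CC)[S:3][SiH:7](C)C`? The former H3 stands on Si7, which has four bonds, and S3 has two. Neither atom bears a formal charge there, and both molecules are neutral overall.

Nothing was optimised in a solvent model: the gas-phase geometries are kept, and the energy in such a model is computed on them as they are; every barrier is taken from the reactant at its lowest located minimum; the level is B3LYP-D3(BJ)/def2-SVP throughout, and the kind of energy is electronic. This step's barrier is 10.2 kcal/mol in the gas phase and 11.9 kcal/mol in a conductor-like polarizable continuum model of toluene: the change of medium shifts the barrier by +1.7 kcal/mol. Among the steps counted for the class, 141 in all, this change of medium moves the barrier by +2.0 kcal/mol in the median; +1.5 kcal/mol to +2.4 kcal/mol covers eight of ten steps; this step belongs to those counted and lies within that span. Turning to a further step of this class, to get the barrier in the conductor-like model of toluene, add 2.0 kcal/mol to the one in the gas phase; the margin that goes with the estimate is 0.5 kcal/mol, the span's greatest distance from the median; the margin takes up the spread of the shift: how near a continuum model comes to a real solvent is another matter. Taking this step as the case, 10.2 kcal/mol plus 2.0 kcal/mol is 12.2 kcal/mol; in the conductor-like model of toluene the calculation finds 11.9 kcal/mol; the gap, 0.3 kcal/mol, lies inside the margin; had nothing been added, 1.7 kcal/mol would lie between the two.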